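Start with the drawing, `C/[N:1]=[C:8](\c1ccc(C2OCCO2)cc1)[N:5]=[N+:7]=[N-:2]>>C[n:1]1[c:8](-c2ccc(C3OCCO3)cc2)[n:5][n:7][n:2]1`, and with what stands on each reacting atom. N1 carries a methyl group and a double bond to C8. C8 carries two other groups: the azide, attached through N5, and a benzene ring. Across the N1-C8 double bond the methyl group is trans to the azide and cis to the benzene ring. Para to C8 on that ring stands a dioxolane, a cyclic acetal; none of its atoms is labelled, and neither ring carries a bond that changes here. The azide is a row of three nitrogens: N5 on carbon, N7 in the centre with a formal plus charge, N2 at the end with a formal minus charge.

Note to self: read along the chain N1, C8, N5, N7, N2. That is five atoms, and a bond between the two ends closes a ring of five. The product, `C[n:1]1[n:2][n:7][n:5][c:8]1-c1ccc(C2OCCO2)cc1`, is exactly that: a tetrazole, four nitrogens and one carbon in the ring, with the methyl group still on N1 and the benzene ring still on C8. Nothing leaves and nothing comes in, so this is one molecule turning into an isomer of itself.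

Bond by bond: N1-N2 forms, and it is the one new bond of the step. No bond on the left is lost outright. C8-N5, a single bond as drawn in the azide, gains double-bond character. N1-C8, N5-N7 and N7-N2, all drawn double on the left, end up as ring bonds of the tetrazole. The formal charges on N7 and N2 are gone in the drawn product, which has none. How high is the pass between the open azide and the tetrazole?

Each number in a solvent rests on single points at the gas-phase geometries, in electronic energy at B3LYP-D3(BJ)/def2-SVP, and is set against the gas phase; the barrier is counted from the minimum at the reactant end of the path; up to 0.5 kcal/mol counts as about the same. For this closure of the ring the calculation finds a barrier of 13.0 kcal/mol in the gas phase. Acetonitrile lowers the barrier by 0.6 kcal/mol in the conductor-like model and lowers it by 1.3 kcal/mol in SMD. Toluene lowers the barrier by 0.3 kcal/mol in the conductor-like model and lowers it by 1.0 kcal/mol in SMD: the first counts as about the same as in the gas phase. In the conductor-like model the barrier comes out about the same in acetonitrile and in toluene: 0.3 kcal/mol apart. By charge is meant the IAO charge. The labelled atoms are the chain as drawn, N1, C8, N5, N7 and N2, that is the imine nitrogen, the imine carbon and the three azide nitrogens; N1-N2 forms at them, and C8-N5, N1-C8, N5-N7 and N7-N2 change bond order. The labelled atoms bear 0.24 e less charge, whatever its sign, at the transition state than at the reactant end of the path. Take 100 steps computed alike whose labelled atoms bear over 0.10 e less charge, signs aside, at the transition state: acetonitrile in the conductor-like model lowers the barrier in 31 of them, leaves it about the same in 35 and raises it in 34; this step is among the 31 with the lower barrier; in SMD acetonitrile lowers this step's barrier.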